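`O=[S@@:3]1[CH2:1][C:6](c2cccc(C(F)(F)F)c2)=[CH:2][CH2:7][O:5]1>>O=[S:3]=[O:5].FC(F)(F)c1cccc([C:6](=[CH2:1])[CH:2]=[CH2:7])c1`

`O=[S@@:3]1[CH2:1][CH:6]=[CH:2][CH2:7][O:5]1>>O=[S:3]=[O:5].[CH2:1]=[CH:6][CH:2]=[CH2:7]`

Each of the two reactions drawn here, read from left to right, is a retro-hetero-Diels-Alder loss of sulfur dioxide from a sultine to a diene.

Same in the 3-(trifluoromethyl)phenyl member and the hydrogen member: the reacting core. Each molecule is a six-membered ring, read round as S3, C1, C6, C2, C7, O5 and back to S3. Sulfur carries a second oxygen, doubly bonded and outside the ring, and it is a drawn stereocentre. C1 and C7 are methylene carbons, and C6 and C2 share the ring's one carbon-carbon double bond.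

Two bonds break, C1-S3 and C7-O5, and no bond forms between atoms that start apart. The remaining ring bonds change as drawn: C1-C6 rises to a double bond, C2-C7 rises to a double bond, C6-C2 drops to a single bond, and O5-S3 rises to a double bond.

The one change sits on C6. In the hydrogen member C6 bears a hydrogen; in the 3-(trifluoromethyl)phenyl member it bears a phenyl ring with a trifluoromethyl group at the meta position. C6 is on neither breaking bond: it stands directly next to C1, an end of C1-S3, and two bonds from C7, an end of C7-O5.

Products: sulfur dioxide, built from S3, O5 and the oxygen outside the ring, plus a diene on the chain C1, C6, C2, C7. For the hydrogen member that diene is butadiene; for the 3-(trifluoromethyl)phenyl member it is the same chain with the aryl ring still on C6.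

At 1.0 kcal/mol or less a gap counts as too close to call; for either member a barrier is the height above the reactant at its lowest located minimum; one set of geometries, from B3LYP-D3(BJ)/def2-SVP, serves both levels; the kind of energy and the medium stay the same throughout: electronic energy, in the gas phase. Each member's transition state is the exo one; the endo paths are not compared here.

At M06-2X/def2-TZVP, the 3-(trifluoromethyl)phenyl member has a barrier of 26.5 kcal/mol and the hydrogen member one of 27.4 kcal/mol: 0.9 kcal/mol apart, and so too close to call.

At ωB97M-V/def2-TZVP one finds a barrier of 25.9 kcal/mol for the 3-(trifluoromethyl)phenyl member and of 27.0 kcal/mol for the hydrogen member: the 3-(trifluoromethyl)phenyl member has the lower barrier, by 1.1 kcal/mol.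

Set against M06-2X/def2-TZVP, ωB97M-V/def2-TZVP moves the 3-(trifluoromethyl)phenyl member's barrier by -0.6 kcal/mol and the hydrogen member's by -0.4 kcal/mol; the gap between the two, counted as the hydrogen member's barrier less the 3-(trifluoromethyl)phenyl member's, changes from +0.9 kcal/mol to +1.1 kcal/mol, by 0.2 kcal/mol.

Across 240 counted pairs of 221 reactions in this class, the same change of level moves a barrier by 0.3 kcal/mol in the median and a pair's gap by 0.2 kcal/mol, sizes without sign; eight of ten gaps move by 0.5 kcal/mol or less; 110 of the pairs have a gap that is called at M06-2X/def2-TZVP: at ωB97M-V/def2-TZVP the order is kept in 98 of these, turned round in none and too close to call in 12; the count takes in this pair too.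

Turning to a further pair of the class, the estimate of the gap at ωB97M-V/def2-TZVP is the gap at M06-2X/def2-TZVP, to within 0.5 kcal/mol in eight cases of ten; a barrier by itself moves by 0.3 kcal/mol in the median, more than a gap (0.2 kcal/mol) but less than twice as far; the 0.5 kcal/mol comes from the spread of the gaps' moves and says nothing of the error of either level.

Here the gap moves by 0.2 kcal/mol, which is within the allowance of 0.5 kcal/mol; the order of the two is too close to call at M06-2X/def2-TZVP and called at ωB97M-V/def2-TZVP, with the 3-(trifluoromethyl)phenyl member the lower.

How often such an estimate holds was counted on some computed cases of the class; for further cases it may hold less often.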